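`N#Cc1ccc(-[n:6]2[n:2][n:4][c:3](C(F)(F)F)[n:9]2)cc1`

C3-N4 and N6-N2 have to break in `N#Cc1ccc(-[n:6]2[n:2][n:4][c:3](C(F)(F)F)[n:9]2)cc1>>N#Cc1ccc([N-:6][N+:9]#[C:3]C(F)(F)F)cc1.[N:2]#[N:4]`. I read the left side. The ring has five atoms: N6, N2, N4, C3 and N9. N6 carries the benzene ring with the cyano group, and C3 carries the trifluoromethyl group. Now I read the right side. N2 and N4 leave as dinitrogen, with a triple bond between them. C3 and N9 stay joined, and they are also drawn with a triple bond. N6 stays bonded to the benzene ring and to N9, with a formal negative charge on N6 and a formal positive charge on N9. As drawn, from left to right, this step is a loss of dinitrogen from a 2,5-disubstituted tetrazole to a nitrile imine.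

I fix the geometries now. The saddle point and the minima on both sides were optimised at B3LYP-D3(BJ)/def2-SVP, in the gas phase. Every other level is a single point on those geometries. My questions are plain. How far does the barrier differ from level to level? How high is it at each one? What does the reaction energy come to? Energies are given in electronic energy at B3LYP-D3(BJ)/def2-SVP in the gas phase, unless something else is named, and a barrier is counted from the reactant at its lowest located minimum.

I take the shifts one at a time. I start with a change of basis set alone. Here, going from B3LYP-D3(BJ)/def2-SVP to B3LYP-D3(BJ)/6-31G(d)//B3LYP-D3(BJ)/def2-SVP, in electronic energy in the gas phase, moves the barrier, counted from the reactant at its lowest located minimum, by 0.3 kcal/mol, which counts as about the same. Now I change the functional and take three basis sets in turn. With the first of them, going from B3LYP-D3(BJ)/def2-SVP to M06-2X/6-311+G(d,p)//B3LYP-D3(BJ)/def2-SVP, in electronic energy in the gas phase, raises the barrier, counted from the reactant at its lowest located minimum, by 7.1 kcal/mol. With the second, going from B3LYP-D3(BJ)/def2-SVP to M06-2X/6-31G(d)//B3LYP-D3(BJ)/def2-SVP, in electronic energy in the gas phase, raises the barrier, counted from the reactant at its lowest located minimum, by 9.9 kcal/mol. With the third, going from B3LYP-D3(BJ)/def2-SVP to M06-2X/def2-TZVP//B3LYP-D3(BJ)/def2-SVP, in electronic energy in the gas phase, raises the barrier, counted from the reactant at its lowest located minimum, by 7.5 kcal/mol. One functional remains. For that one, going from B3LYP-D3(BJ)/def2-SVP to PBE0-D3(BJ)/def2-SVP//B3LYP-D3(BJ)/def2-SVP, in electronic energy in the gas phase, raises the barrier, counted from the reactant at its lowest located minimum, by 8.9 kcal/mol.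

Now I write down the barriers themselves. In the calculation, on the geometries optimised at B3LYP-D3(BJ)/def2-SVP, the saddle point's and those of the minima on both sides, the barrier in electronic energy above the reactant at its lowest located minimum in the gas phase comes to 38.4 kcal/mol at B3LYP-D3(BJ)/def2-SVP, 38.2 kcal/mol at B3LYP-D3(BJ)/6-31G(d), 45.5 kcal/mol at M06-2X/6-311+G(d,p), 48.3 kcal/mol at M06-2X/6-31G(d), 45.9 kcal/mol at M06-2X/def2-TZVP and 47.3 kcal/mol at PBE0-D3(BJ)/def2-SVP.

I turn to the two sides of the step. The calculation gives a 20.1 kcal/mol reaction energy in electronic energy between the separate, relaxed molecules of the two sides at B3LYP-D3(BJ)/def2-SVP in the gas phase, and beside it a 21.4 kcal/mol reaction energy in electronic energy between the separate, relaxed molecules of the two sides at B3LYP-D3(BJ)/6-31G(d)//B3LYP-D3(BJ)/def2-SVP in the gas phase. Next come a 19.9 kcal/mol reaction energy in electronic energy between the separate, relaxed molecules of the two sides at M06-2X/6-311+G(d,p)//B3LYP-D3(BJ)/def2-SVP in the gas phase, a 25.4 kcal/mol reaction energy in electronic energy between the separate, relaxed molecules of the two sides at M06-2X/6-31G(d)//B3LYP-D3(BJ)/def2-SVP in the gas phase and an 18.3 kcal/mol reaction energy in electronic energy between the separate, relaxed molecules of the two sides at M06-2X/def2-TZVP//B3LYP-D3(BJ)/def2-SVP in the gas phase. I close the list with a 30.3 kcal/mol reaction energy in electronic energy between the separate, relaxed molecules of the two sides at PBE0-D3(BJ)/def2-SVP//B3LYP-D3(BJ)/def2-SVP in the gas phase.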